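`N#C[C:2]1=[C:4](C#N)[C@@:3]2(c3ncco3)[CH:9]=[CH:10][C@@H:6]1[CH2:7][CH2:5]2`

You can read the groups straight off the drawing: a cyano group on C2, a second cyano group on C4, and an oxazole ring on C3, attached through the ring carbon that lies between its oxygen and its nitrogen: `N#C[C:2]1=[C:4](C#N)[C@@:3]2(c3ncco3)[CH:9]=[CH:10][C@@H:6]1[CH2:7][CH2:5]2>>N#C[c:2]1[c:4](C#N)[c:3](-c2ncco2)[cH:9][cH:10][cH:6]1.[CH2:7]=[CH2:5]`. The step drawn here, read from left to right, is a retro-Diels-Alder loss of an alkene from a bicyclooctadiene to an arene.

What is the reactant? It is a bicyclic molecule with two bridgehead carbons, C3 and C6, linked by three bridges of two carbons each. In one bridge, C4 and C2 are joined by a double bond, and each carries its cyano group. In the second, C9 and C10 are also joined by a double bond, and each carries one hydrogen. The third bridge is saturated: two methylene groups, C5 on C3 and C7 on C6, joined by a single bond. What does each bridgehead bear beyond its three bridges? C3 bears the oxazole ring, and C6 bears a hydrogen.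

Which bonds break? Two of them: C3-C5 and C6-C7, the links between the saturated bridge and the bridgeheads. Does a new bond join two atoms that were apart? None does. The other changes are changes of bond order. C7-C5 rises to a double bond. C3-C4, C3-C9, C2-C6 and C6-C10, single bonds in the reactant, gain double-bond character. C4-C2 and C10-C9, the two bridge double bonds of the reactant, become bonds of the new ring.

What is new in the products? One is a benzene ring built from C2, C4, C3, C9, C10 and C6, with cyano groups on C2 and C4, the oxazole ring on C3, and one hydrogen each on C9, C10 and C6. The other is ethene, made of C7 and C5.

In this class one molecule passes through the saddle point; level, geometries and harmonic frequencies: B3LYP-D3(BJ)/def2-SVP, gas phase; both barriers count from the reactant at its lowest located minimum. Zero-point energy is what a molecule's vibrations keep at absolute zero; a barrier takes in its change from starting point to saddle point. This reaction's barrier: 27.5 kcal/mol in electronic energy, 24.8 kcal/mol with zero-point energy; the correction is -2.7 kcal/mol. Over 113 counted reactions of the class: a median of -2.7 kcal/mol, -3.0 kcal/mol to -2.5 kcal/mol for four in five. What to try on a further reaction of the class: take off 2.7 kcal/mol, allow a margin of 0.3 kcal/mol; at least four cases in five stayed inside that. 27.5 kcal/mol less 2.7 kcal/mol leaves 24.8 kcal/mol; computed: 24.8 kcal/mol; the gap, 0.0 kcal/mol, lies inside the margin.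

How often such an estimate holds was counted on some computed cases of the class; for further cases it may hold less often.

On the same geometries the more reliable ωB97M-V/def2-TZVP gives this step an electronic barrier of 35.1 kcal/mol.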